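Start with the drawing, as with any substrate on the bench. `c1cc(-c2cc[n:2][c:7]([N:6]=[N+:8]=[N-:5])c2)co1>>c1cc(-c2cc[n:2]3[n:5][n:8][n:6][c:7]3c2)co1` The six-membered ring on the left is a pyridine whose ring nitrogen is N2. Right beside N2 stands C7, and C7 carries the azide group through N6, with N8 in the middle of that group and N5 at its end. A furan ring hangs on the ring carbon across from N2, and it is drawn alike on both sides of the arrow. One molecule goes in and one molecule comes out.

As drawn, from left to right, this step is an azide-tetrazole ring closure.

On the right, N2-N5 is the new bond, and it closes the ring through N8, N6 and C7. C7-N6 gains double-bond character. The product as drawn has a five-membered ring fused to the six-membered ring.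

A paper usually hands a chemist one barrier with one level written beside it. So how high is this barrier at the level where the structures were found? What does each other level give for those structures? And on which side of zero does the reaction energy land each time?

The saddle point and the minima on both sides were optimised at B3LYP-D3(BJ)/def2-SVP, and every other level is a single point on those geometries. The level is B3LYP-D3(BJ)/def2-SVP in the gas phase and the energies are given in electronic energy, unless something else is named; a barrier is counted from the reactant at its lowest located minimum. For this step the calculation gives a barrier in electronic energy above the reactant at its lowest located minimum at B3LYP-D3(BJ)/def2-SVP in the gas phase that comes to 20.4 kcal/mol.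

The single points open with a barrier in electronic energy above the reactant at its lowest located minimum at B3LYP-D3(BJ)/def2-TZVP//B3LYP-D3(BJ)/def2-SVP in the gas phase that comes to 20.3 kcal/mol. Next comes a barrier in electronic energy above the reactant at its lowest located minimum at M06-2X/6-311+G(d,p)//B3LYP-D3(BJ)/def2-SVP in the gas phase that comes to 22.5 kcal/mol. Beside it stands a barrier in electronic energy above the reactant at its lowest located minimum at M06-2X/def2-TZVP//B3LYP-D3(BJ)/def2-SVP in the gas phase that comes to 23.4 kcal/mol. What do the two remaining levels give? One yields a barrier in electronic energy above the reactant at its lowest located minimum at ωB97X-D/6-311+G(d,p)//B3LYP-D3(BJ)/def2-SVP in the gas phase that comes to 20.9 kcal/mol. The other yields a barrier in electronic energy above the reactant at its lowest located minimum at ωB97M-V/def2-TZVP//B3LYP-D3(BJ)/def2-SVP in the gas phase that comes to 20.0 kcal/mol.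

Now the two ends of the step, product against reactant. The structures as optimised come with a 1.1 kcal/mol reaction energy in electronic energy between the separate, relaxed molecules of the two sides at B3LYP-D3(BJ)/def2-SVP in the gas phase. The single points begin with a 1.2 kcal/mol reaction energy in electronic energy between the separate, relaxed molecules of the two sides at B3LYP-D3(BJ)/def2-TZVP//B3LYP-D3(BJ)/def2-SVP in the gas phase. Then there is a -2.4 kcal/mol reaction energy in electronic energy between the separate, relaxed molecules of the two sides at M06-2X/6-311+G(d,p)//B3LYP-D3(BJ)/def2-SVP in the gas phase. After that comes a -2.2 kcal/mol reaction energy in electronic energy between the separate, relaxed molecules of the two sides at M06-2X/def2-TZVP//B3LYP-D3(BJ)/def2-SVP in the gas phase. The calculation continues with a -3.1 kcal/mol reaction energy in electronic energy between the separate, relaxed molecules of the two sides at ωB97X-D/6-311+G(d,p)//B3LYP-D3(BJ)/def2-SVP in the gas phase. The series closes on a -4.4 kcal/mol reaction energy in electronic energy between the separate, relaxed molecules of the two sides at ωB97M-V/def2-TZVP//B3LYP-D3(BJ)/def2-SVP in the gas phase.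

How far does each barrier sit from the one at the level of the geometry? Take the levels in the order used above. In electronic energy in the gas phase, the change from B3LYP-D3(BJ)/def2-SVP to B3LYP-D3(BJ)/def2-TZVP//B3LYP-D3(BJ)/def2-SVP moves the barrier, counted from the reactant at its lowest located minimum, by 0.1 kcal/mol, which counts as about the same. For the next level, in electronic energy in the gas phase, the change from B3LYP-D3(BJ)/def2-SVP to M06-2X/6-311+G(d,p)//B3LYP-D3(BJ)/def2-SVP raises the barrier, counted from the reactant at its lowest located minimum, by 2.1 kcal/mol. With the basis set changed as well, in electronic energy in the gas phase, the change from B3LYP-D3(BJ)/def2-SVP to M06-2X/def2-TZVP//B3LYP-D3(BJ)/def2-SVP raises the barrier, counted from the reactant at its lowest located minimum, by 3.0 kcal/mol. Two levels remain. In electronic energy in the gas phase, the change from B3LYP-D3(BJ)/def2-SVP to ωB97X-D/6-311+G(d,p)//B3LYP-D3(BJ)/def2-SVP moves the barrier, counted from the reactant at its lowest located minimum, by 0.5 kcal/mol, which counts as about the same. Finally, in electronic energy in the gas phase, the change from B3LYP-D3(BJ)/def2-SVP to ωB97M-V/def2-TZVP//B3LYP-D3(BJ)/def2-SVP moves the barrier, counted from the reactant at its lowest located minimum, by 0.4 kcal/mol, which counts as about the same.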